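Bonds to make and break in `C[C:7]#[N+:6][CH-:2]/[C:1](C)=[N:5]/c1ccncc1>>C[c:7]1[n:6][cH:2][c:1](C)[n:5]1-c1ccncc1`: C7-N5 has to form, and nothing has to break outright. As drawn, from left to right, this step is a ring closure of a C-imidoyl nitrile ylide to an imidazole.

The reactant is an open chain running C7, N6, C2, C1, N5. C7 carries a methyl group and is drawn triply bonded to N6, which bears the formal positive charge. C2 bears one hydrogen and the formal negative charge. C1 carries the second methyl group and is drawn doubly bonded to N5, the imine nitrogen. N5 also carries a pyridine ring, attached through the ring carbon opposite the pyridine nitrogen. The two ends of the chain, C7 and N5, are the atoms that have to meet.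

Three drawn bonds change order in the same step, reading the product in one Kekulé form: C7-N6 drops to a double bond, C2-C1 rises to a double bond, and C1-N5 drops to a single bond. N6 and C2 stay neighbours throughout.

The product is a five-membered imidazole ring, closed by the new C7-N5 bond, and the formal charges are gone. N5 is now the substituted ring nitrogen, bonded to C1, C7 and the pyridine ring, while N6 is the ring nitrogen with no substituent. C7 and C1 keep their methyl groups, and C2 keeps its hydrogen. The pyridine ring is drawn the same on both sides.

Barriers from the reactant at its lowest located minimum, in electronic energy, in the gas phase, on geometries optimised at B3LYP-D3(BJ)/def2-SVP. -0.4 kcal/mol: by so much this step's barrier moves from B3LYP-D3(BJ)/def2-SVP, 1.2 kcal/mol, to ωB97M-V/def2-TZVP, 0.8 kcal/mol. Eight of ten of the 42 steps of its class computed alike show a move between -0.9 kcal/mol and +1.0 kcal/mol, with a median of -0.5 kcal/mol: this step lies inside that span. Between B3LYP-D3(BJ)/def2-SVP and ωB97M-V/def2-TZVP the class's median move is small, -0.5 kcal/mol: on a next step of this class computed alike it is the allowance that counts: 1.5 kcal/mol around the barrier at B3LYP-D3(BJ)/def2-SVP with the median added, as in eight of ten or more of these steps. This step's own sum, 0.7 kcal/mol, misses its barrier at ωB97M-V/def2-TZVP by 0.1 kcal/mol: within the allowance; without the median added the miss is 0.4 kcal/mol; this step is one of the 42 steps counted.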